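`C[CH:4]=[N+:2]=[N-:3].COC[C:5]#[N:6]>>COC[C:5]1=[N:6][N:3]=[N:2][C@H:4]1C`

`C[CH:4]=[N+:2]=[N-:3].FC(F)(F)[C:5]#[N:6]>>C[C@H:4]1[N:2]=[N:3][N:6]=[C:5]1C(F)(F)F`

As drawn, from left to right, either reaction is a 1,3-dipolar cycloaddition of a diazo compound to a cyano group.

What stays the same in both reactions is the diazo partner, diazoethane, and the kind of group it meets, a cyano group. In diazoethane, C4 carries a methyl group and one hydrogen and is joined to a chain of two nitrogens: N2 in the middle with the formal plus charge, N3 at the end with the formal minus charge. The cyano group is C5 triple-bonded to N6. Two new bonds form in each reaction: C4-C5 joins the two carbons, and N3-N6 joins the two end nitrogens. C4-N2 drops to a single bond, C5-N6 drops to a double bond, and no bond breaks as drawn. The one group that changes sits directly on C5, an atom that gains a bond. In the methoxymethyl member, C5 carries a methylene joined to a methoxy oxygen, and the partner is methoxyacetonitrile. In the trifluoromethyl member, C5 carries a carbon with three fluorines, and the partner is trifluoroacetonitrile. Each product is a neutral five-membered ring of C4, N2, N3, N6 and C5, with one double bond between N2 and N3 and another between C5 and N6. C4 remains the ring's saturated carbon, with its methyl group and hydrogen.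

The numbers compared are electronic energies in the gas phase; for either member a barrier is the height above the separated molecules; the geometries come from B3LYP-D3(BJ)/def2-SVP for both levels; gaps of 1.0 kcal/mol or less are left uncalled.

At M06-2X/def2-TZVP, the methoxymethyl member has a barrier of 17.0 kcal/mol and the trifluoromethyl member one of 9.2 kcal/mol; the gap is 7.8 kcal/mol, and the lower barrier is the trifluoromethyl member's.

At ωB97M-V/def2-TZVP one finds a barrier of 15.4 kcal/mol for the methoxymethyl member and of 8.2 kcal/mol for the trifluoromethyl member; the trifluoromethyl member's is the lower by 7.2 kcal/mol.

The change from M06-2X/def2-TZVP to ωB97M-V/def2-TZVP moves the methoxymethyl member's barrier by -1.6 kcal/mol and the trifluoromethyl member's by -1.0 kcal/mol; taken as the trifluoromethyl member's barrier less the methoxymethyl member's, the gap is -7.8 kcal/mol at M06-2X/def2-TZVP and -7.2 kcal/mol at ωB97M-V/def2-TZVP, a move of 0.6 kcal/mol.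

Taking the counted pairs of the class together, 47 pairs of 39 reactions, barriers move by 1.3 kcal/mol in the median, gaps by 0.4 kcal/mol, each taken without its sign; in eight of ten pairs the gap moves by 1.2 kcal/mol at most; among the 37 pairs with a called gap at M06-2X/def2-TZVP the order is the same at ωB97M-V/def2-TZVP for 35, the other way round for none and too close to call for 2; this pair is among those counted.

Should a further pair of this class come up, the gap at ωB97M-V/def2-TZVP is usually found within 1.2 kcal/mol of the gap at M06-2X/def2-TZVP; a barrier by itself moves by 1.3 kcal/mol in the median, at least twice as far as a gap (0.4 kcal/mol); how true either level is lies outside these numbers.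

Here the gap moves by 0.6 kcal/mol and so lies within the 1.2 kcal/mol that eight of ten keep; the trifluoromethyl member has the lower barrier at M06-2X/def2-TZVP and at ωB97M-V/def2-TZVP alike: the order holds.

How often such an estimate holds was counted on some computed cases of the class; for further cases it may hold less often.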